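Which bonds have to be made and broken in `COC(=O)[c:6]1c(=O)o[cH:8][cH:9][cH:4]1.C/[CH:3]=[CH:2]/Br>>COC(=O)[C@:6]12C(=O)O[C@H:8]([CH:9]=[CH:4]1)[C@@H:3](C)[C@@H:2]2Br`, and what sits at the reacting atoms? The step drawn here, read from left to right, is a Diels-Alder reaction of a 2-pyrone with an alkene.

Two bonds form: C6-C2 and C8-C3. C6-C2 joins the pyrone carbon that carries the ester group to the alkene carbon that carries bromine. C8-C3 joins the pyrone carbon beside the ring oxygen to the alkene carbon that carries the methyl group. In the alkene, C2-C3 drops to a single bond. In the pyrone ring, C6-C4 and C9-C8 each drop to a single bond, and C4-C9 rises to a double bond. No link between two atoms breaks.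

The pyrone `COC(=O)c1cccoc1=O` is a six-membered lactone ring with one ring oxygen, a ring carbonyl group and a methyl ester on the carbon beside that carbonyl group. The alkene `C/C=C/Br` is a propene with bromine on its terminal carbon, drawn with the methyl group and the bromine trans. The product `COC(=O)[C@@]12C=C[C@@H](OC1=O)[C@@H](C)[C@@H]2Br` is one bicyclic lactone: two bridgehead carbons are linked by three bridges of two atoms each, namely the carbonyl carbon with the ring oxygen, the two carbons of a double bond, and the two former alkene carbons.

The bridgeheads are C6 and C8. C6 has four carbon neighbours: the ester carbon, the ring carbonyl carbon, C4 and C2. C8 has one hydrogen, the ring oxygen, C9 and C3. C2 has bromine and one hydrogen; C3 has the methyl group and one hydrogen. The product is drawn with defined stereocentres at C6, C8, C3 and C2.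

Only the level of the energy changes: the geometries are those of B3LYP-D3(BJ)/def2-SVP; the energies are electronic, in the gas phase; each reaction energy is taken between the separate, relaxed molecules of the two sides. For this step the calculation gives a reaction energy of -27.5 kcal/mol at M06-2X/def2-TZVP and of -32.2 kcal/mol at ωB97M-V/def2-TZVP; that is a shift of -4.7 kcal/mol. Among the 317 steps counted for this class, the shift has its median at -4.1 kcal/mol; -4.7 kcal/mol to -3.5 kcal/mol holds eight of ten; this step is among those counted and lies at the lower end of that span. Given a further step of the class, take 4.1 kcal/mol off its reaction energy at M06-2X/def2-TZVP to estimate the one at ωB97M-V/def2-TZVP; the margin is 0.6 kcal/mol, as far as that span reaches from the median; the margin is on the shift between the two levels alone, not on how accurate either level is. Worked on this step, -27.5 kcal/mol less 4.1 kcal/mol makes -31.6 kcal/mol; at ωB97M-V/def2-TZVP the calculation gives -32.2 kcal/mol, a gap of 0.6 kcal/mol, inside the margin.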